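Start from the drawing: `N#CC[C:3]#[N+:7][S-:8].C[C:1](c1c(F)c(F)c(F)c(F)c1F)=[O:2]>>C[C@:1]1(c2c(F)c(F)c(F)c(F)c2F)[C:3](CC#N)=[N:7][S:8][O:2]1`. Two molecules stand on the left. The ketone `C[C:1](c1c(F)c(F)c(F)c(F)c1F)=[O:2]` has its carbonyl carbon C1 flanked by a methyl group and a pentafluorophenyl ring, and O2 is the carbonyl oxygen. The other partner, `N#CC[C:3]#[N+:7][S-:8]`, is a short chain. C3 carries a cyanomethyl group and is triple-bonded to N7, and N7 is bonded to S8, which ends the chain. N7 bears the positive formal charge and S8 the negative one. The cyano group of the side chain keeps its bonds in the drawing, and so do the fluorines.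

On the right, two new bonds stand: C3-C1 and S8-O2. C1-O2 drops to a single bond, and the triple bond C3-N7 ends up as a double bond. The product holds a five-membered ring made of two carbons, one nitrogen, one sulfur and one oxygen. C1 now holds four different groups: the methyl, the pentafluorophenyl ring, O2 and C3.

The step drawn here, read from left to right, is a 1,3-dipolar cycloaddition of a nitrile sulfide to a carbonyl group. This way round is one of two ways in which these two partners could add; calculation alone does not settle which way such partners take in an experiment.

Anyone planning around this step has a few plain questions. How high is the climb to the saddle point? How far does that number move when the method changes? And where does the step end in energy?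

The setting, unless another is named: electronic energy, ωB97M-V/def2-TZVP//B3LYP-D3(BJ)/def2-SVP, the gas phase, with a barrier measured from the separated molecules. In the calculation, this saddle point has a 15.1 kcal/mol barrier at ωB97M-V/def2-TZVP//B3LYP-D3(BJ)/def2-SVP in the gas phase, in electronic energy, above the separated molecules.

That is one quotable number among several for the same structure. Keep the geometries and swap the method, and the barrier in electronic energy above the separated molecules in the gas phase, always with the saddle point and the minima on both sides as optimised at B3LYP-D3(BJ)/def2-SVP, comes to 10.9 kcal/mol at B3LYP-D3(BJ)/def2-SVP, 23.9 kcal/mol at B3LYP/6-31G(d), 11.5 kcal/mol at B3LYP-D3(BJ)/6-31G(d), 18.8 kcal/mol at ωB97X-D/def2-TZVP and 15.1 kcal/mol at ωB97M-V/def2-TZVP.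

Now set each method against the one that produced the geometries. To begin with, going from B3LYP-D3(BJ)/def2-SVP to B3LYP/6-31G(d)//B3LYP-D3(BJ)/def2-SVP, in electronic energy in the gas phase, raises the barrier, counted from the separated molecules, by 13.0 kcal/mol. Next, going from B3LYP-D3(BJ)/def2-SVP to B3LYP-D3(BJ)/6-31G(d)//B3LYP-D3(BJ)/def2-SVP, in electronic energy in the gas phase, moves the barrier, counted from the separated molecules, by 0.6 kcal/mol: the two values count as about the same. Finally, going from B3LYP-D3(BJ)/def2-SVP to ωB97X-D/def2-TZVP//B3LYP-D3(BJ)/def2-SVP, in electronic energy in the gas phase, raises the barrier, counted from the separated molecules, by 7.9 kcal/mol.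

That leaves the far side of the saddle point, the product. The step ends with a reaction energy of -22.2 kcal/mol at ωB97M-V/def2-TZVP//B3LYP-D3(BJ)/def2-SVP in the gas phase, in electronic energy, between the minima at the two ends of the path. The same path also shows a reaction energy of -8.1 kcal/mol at B3LYP-D3(BJ)/def2-SVP in the gas phase, in electronic energy, between the minima at the two ends of the path.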